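How far along its path does the saddle point of this step lie, and does the step go with the others of its class?

Let us take that slowly, and begin with the drawing, reading off what sits on the reacting atoms: `O=[C:4]([N:6]=[N+:9]=[N-:8])[C:5]1(c2cccnc2)CC1>>[N:8]#[N:9].O=[C:4]=[N:6][C:5]1(c2cccnc2)CC1`. On the left stands a single molecule, `[N-:8]=[N+:9]=[N:6][C:4](=O)[C:5]1(c2cccnc2)CC1`, an acyl azide. Its carbonyl carbon, C4, has three neighbours: the carbonyl oxygen, the azide nitrogen N6 and the ring carbon C5. The azide chain runs from N6 through N9 to N8, with a formal positive charge on N9 and a formal negative charge on N8.

Now look next door, at C5. This carbon carries no hydrogen. Besides C4 it has three neighbours: two methylene groups and one carbon of a pyridine ring. The two methylene groups are bonded to each other as well, and with C5 they make a cyclopropane. That ring, as drawn, holds three carbon atoms. In the pyridine ring, one further ring carbon lies between the attachment carbon and the ring nitrogen.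

On the right stand two molecules. One is dinitrogen, `N#N`. The other is an isocyanate, `O=C=NC1(c2cccnc2)CC1`, which still holds the cyclopropane and the pyridine ring.

As drawn, from left to right, this step is a Curtius rearrangement.

Let us follow the atoms from one side to the other. The azide chain is cut between N6 and N9: N6-N9 breaks, and N9 and N8 leave as dinitrogen, with N9-N8 becoming the triple bond of that small molecule. The formal charges of the azide chain are gone on the right. The ring carbon changes partners: C5-C4 breaks and a new bond C5-N6 forms. C5 thus ends up on nitrogen, with its methylene groups and its pyridine ring still attached. Between the two atoms that remain of the old chain, C4-N6 rises to a double bond. C4 keeps its oxygen and now has just two neighbours, with N6 on one side and the oxygen on the other.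

Of all these changes, one bond forms and two break: C5-N6, C5-C4 and N6-N9. Those three bonds are the ones to follow along the path, from the saddle point down to both ends.

At B3LYP-D3(BJ)/def2-SVP in the gas phase: electronic energies, counted from the minimum at the reactant end of the path; a bond's progress is the share made of its change in Wiberg bond order between the path's two ends. 37.1 kcal/mol up to the saddle point, -44.9 kcal/mol from end to end of the path. At the saddle point C5-N6 measures 2.17 Å (bond order 0.16), C5-C4 measures 1.58 Å (bond order 0.77) and N6-N9 measures 1.78 Å (bond order 0.50). 34%: so far, on the mean, the three forming and breaking bonds have come at the saddle point; over 222 steps of the class, computed alike, the median is 34%, and the middle eight tenths run from 33% to 36%: this step lies at that median. Of these steps the half with a reaction energy of -47.6 kcal/mol or under has its saddle points at a median of 34%, the other half at 34%: within a point of each other: in this class the two halves do not part; this step is of the less downhill half. Its class beside two others computed alike, in the order of their median reaction energies; each gives that median and the median of how far the bonds have come at the saddle points: this step's class, 222 steps: -47.6 kcal/mol, 34%; a Claisen-type [3,3]-sigmatropic rearrangement of an allyl vinyl or allyl aryl ether, sulfide or amine, 2,132 steps: -16.3 kcal/mol, 44%; a 1,2-shift of silicon from carbon to oxygen in an acylsilane, 50 steps: +32.5 kcal/mol, 56%. Within 2 points of the median of this step's class: there lie eight of ten or more of its steps, and so much a next step of the class has to allow for. With the geometries unchanged, a better level, ωB97M-V/def2-TZVP, gives this step a barrier of 29.4 kcal/mol and a reaction energy of -52.8 kcal/mol. At ωB97M-V/def2-TZVP the median reaction energy for this step's class would be about -56 kcal/mol in place of -47.6 kcal/mol.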